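The bonds to be made and broken, named by their atom labels, stand in this reaction: `C[N+:1](=[CH2:6])[N-:4]C(=O)c1ccccc1.CO[C:2]#[CH:5]>>CO[C:2]1=[CH:5][N:4](C(=O)c2ccccc2)[N:1](C)[CH2:6]1`. The step drawn here, read from left to right, is a 1,3-dipolar cycloaddition of an azomethine imine to an alkyne. Two bonds form, C6-C2 and N4-C5. No bond breaks: C6-N1 drops to a single bond and C2-C5 drops to a double bond. The azomethine imine `C[N+:1](=[CH2:6])[N-:4]C(=O)c1ccccc1` carries formal charges on two neighbouring nitrogens, positive on N1 and negative on N4. N1 bears a methyl group and is double-bonded to the methylene carbon C6. N4 bears a benzoyl group, attached through its carbonyl carbon. The alkyne `CO[C:2]#[CH:5]` is methoxyacetylene: C2 carries the methoxy group through oxygen, and C5 carries a hydrogen. C6 bonds to C2, the alkyne carbon with the methoxy group, and N4 bonds to C5, the alkyne carbon with the hydrogen. The drawn product `CO[C:2]1=[CH:5][N:4](C(=O)c2ccccc2)[N:1](C)[CH2:6]1` has no formal charges and holds a five-membered ring of C2, C5, N4, N1 and C6. The ring's double bond lies between C2 and C5. Each ring nitrogen has three neighbours: for N4 these are the benzoyl carbonyl carbon, N1 and C5; for N1 they are the methyl carbon, N4 and C6. No structure was relaxed in a solvent model: each such model acts on the gas-phase geometries as they are; every barrier is taken from the separated molecules; one level serves throughout, B3LYP-D3(BJ)/def2-SVP, and the energies are electronic. For this step the calculation gives a barrier of 7.9 kcal/mol in the gas phase and of 11.7 kcal/mol in a conductor-like polarizable continuum model of acetonitrile: a change of +3.8 kcal/mol. With 187 steps of this class counted, the barrier shifts by a median of +3.1 kcal/mol, in eight of ten steps by +1.7 kcal/mol to +5.7 kcal/mol; this step is one of the counted; it lies within that span. With a further step of the class in view, add 3.1 kcal/mol to the value in the gas phase, and the result estimates that step's barrier in the conductor-like model of acetonitrile, plus or minus 2.6 kcal/mol, the span's greatest distance from the median; no error of a continuum model is in that margin, only the spread of the shift; the margin of this class is larger than half of its median shift (2.6 kcal/mol against 3.1 kcal/mol): in eight of ten counted steps the barrier shifts the same way, by +1.7 kcal/mol at one end and +5.7 kcal/mol at the other. On the present step 7.9 kcal/mol plus 3.1 kcal/mol comes out at 11.0 kcal/mol, while the conductor-like model of acetonitrile gives 11.7 kcal/mol; the gap, 0.7 kcal/mol, lies inside the margin; the barrier in the gas phase, left as it is, lies 3.8 kcal/mol from the value computed in the conductor-like model of acetonitrile.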